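`CC[C:3](C)=[C:4]=O.O=[C:9]=[CH:7]C(F)(F)F`

C3 carries an ethyl group and a methyl group. C7, in the other molecule, carries a trifluoromethyl group and one hydrogen. Each of these two carbons is the substituted end of a ketene: C3 is double-bonded to C4, C7 is double-bonded to C9, and C4 and C9 each bear a doubly bonded oxygen and nothing else. The reaction as drawn is `CC[C:3](C)=[C:4]=O.O=[C:9]=[CH:7]C(F)(F)F>>CC[C@:3]1(C)[C:4](=O)[C@@H:7](C(F)(F)F)[C:9]1=O`.

The step drawn here, read from left to right, is a [2+2] cycloaddition of two ketenes to a cyclobutane-1,3-dione.

What are the two molecules? The ketene `CC[C:3](C)=[C:4]=O` has both of its alkyl groups on C3, with no hydrogen there. The ketene `O=[C:9]=[CH:7]C(F)(F)F` has its trifluoromethyl group and its hydrogen on C7.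

Which atoms join? C3-C9 forms, and C4-C7 forms. Each new carbon-carbon bond runs from the substituted end of one ketene to the central carbon of the other, so the two molecules meet head to tail.

What becomes of the double bonds between carbons? C3-C4 drops to a single bond, and C7-C9 drops to a single bond. No bond is drawn as breaking, and the carbon-oxygen double bonds stand in the product as they stand in the ketenes.

What is new in the product? The structure `CC[C@:3]1(C)[C:4](=O)[C@@H:7](C(F)(F)F)[C:9]1=O` has a four-membered carbon ring, with its two ketone groups on opposite corners. C3 now bears its ethyl and methyl groups beside two ring bonds, and C7 bears its trifluoromethyl group and hydrogen beside two ring bonds. Both atoms are drawn as stereocentres.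

Gas phase, electronic energies, barriers from the separated molecules; the geometries come from B3LYP-D3(BJ)/def2-SVP. -7.0 kcal/mol: by so much this step's barrier moves from B3LYP/def2-SVP, 15.7 kcal/mol, to B3LYP-D3(BJ)/def2-SVP, 8.7 kcal/mol. Its class, 99 steps computed alike, has a median of -6.1 kcal/mol for that change, with eight of ten from -8.0 kcal/mol to -4.8 kcal/mol: this step lies inside that span. For a next step of this class computed alike: add the class's median to the barrier at B3LYP/def2-SVP and allow for 1.9 kcal/mol: so near the sum came to the barrier at B3LYP-D3(BJ)/def2-SVP in eight of ten or more of these steps. This step's own sum, 9.6 kcal/mol, misses its barrier at B3LYP-D3(BJ)/def2-SVP by 0.9 kcal/mol: within the allowance.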